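`COC[N:3]=[N+:5]=[N-:6].c1coc([C:7]#[CH:4])n1>>COC[n:3]1[n:5][n:6][c:7](-c2ncco2)[cH:4]1`

`CC(C)[N:3]=[N+:5]=[N-:6].c1coc([C:7]#[CH:4])n1>>CC(C)[n:3]1[n:5][n:6][c:7](-c2ncco2)[cH:4]1`

Taken from left to right as drawn, each of the two reactions is a 1,3-dipolar cycloaddition of an azide to an alkyne.

The single change between the two structures is the group on N3: a methoxymethyl group in the methoxymethyl member, an isopropyl group in the isopropyl member. On the left-hand side of each reaction stand two molecules: an azide, whose chain N3, N5, N6 carries that group on N3, and an alkyne, whose triple bond C4-C7 has a hydrogen on C4 and an oxazole ring on C7. On the right-hand side stands one molecule, built around a five-membered ring of N3, N5, N6, C7 and C4. In both members the right-hand side has two bonds that the left-hand side lacks, N3-C4 and N6-C7. Gone from the drawing are the triple bond C4-C7 and the double bonds N3-N5 and N5-N6; these three atom pairs remain linked as bonds of the ring. The changed group sits directly on N3, an atom whose bonds change: on the left-hand side at the end of the azide chain, on the right-hand side on a ring nitrogen between C4 and N5. In the methoxymethyl member the atom bonded to N3 is a methylene carbon carrying the methoxy oxygen; in the isopropyl member it is a carbon carrying two methyl groups.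

For both members the reaction energy is taken between the separate, relaxed molecules of the two sides, right-hand side less left-hand side; in the solvent model no structure is relaxed again: reactants and products stand as optimised in the gas phase; lower means more negative or less positive, and a lower member is named only where the two differ by more than 1.0 kcal/mol; the four reaction energies are electronic energies, computed at B3LYP-D3(BJ)/def2-SVP. Taken in the gas phase, the reaction energy is -77.5 kcal/mol in the methoxymethyl member's case and -78.2 kcal/mol in the isopropyl member's: a difference of 0.7 kcal/mol, too close to call. In a conductor-like polarizable continuum model of acetonitrile, -78.5 kcal/mol is computed as the reaction energy of the methoxymethyl member, -79.8 kcal/mol as that of the isopropyl member; the isopropyl member's reaction energy is the lower of the two, by 1.3 kcal/mol. The difference, the isopropyl member's reaction energy less the methoxymethyl member's, is itself a reaction energy: that of a formal exchange, the isopropyl member's reaction run forwards and the methoxymethyl member's run backwards. Between the gas phase and the conductor-like model of acetonitrile the shifts in reaction energy are -1.0 kcal/mol for the methoxymethyl member, -1.6 kcal/mol for the isopropyl member; with its sign, the difference is -0.7 kcal/mol before and -1.3 kcal/mol after the change, 0.6 kcal/mol apart. For this class the count runs over 420 pairs, which draw on 327 reactions: this change of medium shifts a reaction energy by 1.2 kcal/mol and the difference within a pair by 0.4 kcal/mol, median sizes; in eight pairs out of ten the difference changes by at most 1.0 kcal/mol; for the 264 pairs that can be ranked in the gas phase, the ranking in the conductor-like model of acetonitrile is the same in 215, reversed in 1 and too close to call in 48; the pairs counted for the class include this pair. On a further pair from this class, the difference in the gas phase serves as the estimate in the conductor-like model of acetonitrile, to within 1.0 kcal/mol eight times out of ten; the lower member stays the lower in 215 of 264 pairs that can be ranked; a difference changes by 0.4 kcal/mol in the median, a reaction energy on its own shifts by 1.2 kcal/mol: at least twice as much; the 1.0 kcal/mol reflects how the differences scatter, not how accurate the continuum model is. The rule, applied to this pair, misses by 0.6 kcal/mol, within the 1.0 kcal/mol allowed; and a ranking is possible in the conductor-like model of acetonitrile (the isopropyl member lower) but not in the gas phase.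

How often such an estimate holds was counted on some computed cases of the class; for further cases it may hold less often.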